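`C[C:3]1=[C:7](c2c(F)c(F)c(F)c(F)c2F)[CH2:8][C:2](=O)[O:6][CH2:1]1>>C[C:3]([C:7](c1c(F)c(F)c(F)c(F)c1F)=[CH2:8])=[CH2:1].O=[C:2]=[O:6]`

`CC(=O)O[C:7]1=[C:3](C)[CH2:1][O:6][C:2](=O)[CH2:8]1>>CC(=O)O[C:7]([C:3](C)=[CH2:1])=[CH2:8].O=[C:2]=[O:6]`

One class holds both reactions shown: taken from left to right as drawn, either one is a retro-hetero-Diels-Alder loss of carbon dioxide from a 3,6-dihydro-2-pyranone to a diene.

In both the pentafluorophenyl member and the acetoxy member, the left-hand side is one six-membered ring of five carbons and one oxygen, with a carbonyl group and a methyl group on it. Walking round the ring from the ring oxygen O6, you meet the carbonyl carbon C2, then the methylene C8, then C7, then C3 with the methyl group, then the methylene C1, and so back to O6. The ring double bond is drawn between C7 and C3.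

The right-hand side holds two molecules in each case: carbon dioxide, built from C2, O6 and the carbonyl oxygen, and an open-chain diene with the carbon backbone C1, C3, C7, C8. To get there, C8-C2 breaks and C1-O6 breaks. C8-C7 rises to a double bond, and so does C3-C1, while O6-C2 also rises to a double bond and C7-C3 drops to a single bond.

One group is changed, the one on C7. The pentafluorophenyl member has a pentafluorophenyl ring there, joined through one of its carbons; the acetoxy member has an acetoxy group, joined through its single-bonded oxygen. C7 is itself an atom whose bonds change. On each side of each reaction the group sits directly on it, with C3 and C8 as neighbours: on the ring double bond at the left, on an inner carbon of the diene at the right.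

Which member has the lower, that is the more negative, reaction energy is said only for differences above 1.0 kcal/mol; what is compared throughout is the electronic reaction energy at B3LYP-D3(BJ)/def2-SVP; both reaction energies are defined alike: the difference between the separate, relaxed molecules of the two sides, with the left-hand side subtracted; the four numbers rest on the structures optimised in the gas phase.

The pentafluorophenyl member's reaction energy in the gas phase amounts to 5.1 kcal/mol, the acetoxy member's to 4.3 kcal/mol: too close to call, the difference being 0.8 kcal/mol.

The reaction energies in a conductor-like polarizable continuum model of acetonitrile are 8.8 kcal/mol (the pentafluorophenyl member) and 6.7 kcal/mol (the acetoxy member), so that the acetoxy member lies 2.1 kcal/mol lower.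

The acetoxy member's reaction energy less the pentafluorophenyl member's equals the energy of an exchange on paper, in which the acetoxy member's reaction runs forwards and the pentafluorophenyl member's backwards.

The step from the gas phase to the conductor-like model of acetonitrile changes the reaction energy of the pentafluorophenyl member by +3.7 kcal/mol and that of the acetoxy member by +2.4 kcal/mol; that takes the difference from -0.8 kcal/mol to -2.1 kcal/mol: a change of 1.3 kcal/mol.

For this class the count runs over 300 pairs, which draw on 247 reactions: the median sizes are 3.2 kcal/mol for the shift of a reaction energy and 0.5 kcal/mol for the change of a difference; in eight pairs out of ten the change stays at 1.0 kcal/mol or less; a lower member can be named in the gas phase in 215 pairs: in the conductor-like model of acetonitrile the same member is lower in 198, the other in 1, and the call is too close in 16; the pairs counted for the class include this pair.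

If a further pair from the class is to be judged, carry the difference in the gas phase over unchanged; eight times out of ten the difference in the conductor-like model of acetonitrile lies within 1.0 kcal/mol of that; in 198 of the 215 ranked pairs the lower member stays the same; single reaction energies are shifted at least twice as much, 3.2 kcal/mol against 0.5 kcal/mol in the median; whether the continuum model is right in itself, these counts do not say.

In this pair the difference changes by 1.3 kcal/mol, outside the rule's 1.0 kcal/mol; the call is too close in the gas phase; in the conductor-like model of acetonitrile the lower reaction energy belongs to the acetoxy member.

How often such an estimate holds was counted on some computed cases of the class; for further cases it may hold less often.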